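`CC(=O)[C:4]#[N+:5][O-:1].c1csc([CH:8]=[CH2:7])c1`

Student: How high is the barrier of this cycloaddition, and how far does the number depend on the level at which it is evaluated?

Tutor: Begin with the ring in which the bonds change. At the saddle point the reacting atoms O1, N5, C4, C8 and C7 form a ring of five atoms. Three of them come from `CC(=O)[C:4]#[N+:5][O-:1]`, where C4 carries the acetyl group and is triply bonded to N5, a nitrogen with a formal positive charge, and O1 is the negatively charged end. The other two come from `c1csc([CH:8]=[CH2:7])c1`, where C8 bears the thiophene ring and C7 is the methylene end. Two new bonds close the ring: C4-C8 forms and O1-C7 forms. As drawn, C4-N5 drops to a double bond and C8-C7 drops to a single bond. What comes out is `CC(=O)[C:4]1=[N:5][O:1][CH2:7][C@H:8]1c1cccs1`, with the thienyl group on the carbon next to C4 and the methylene carbon on oxygen.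

The saddle point and the minima on both sides were optimised at B3LYP-D3(BJ)/def2-SVP; every other level is a single point on those structures. Before any energy, the convention: barriers are counted from the separated molecules; unless something else is named they are given in electronic energy, in the gas phase, at B3LYP-D3(BJ)/def2-SVP.

How high is the climb at the geometry's own level? The calculation finds a barrier of 6.4 kcal/mol in electronic energy above the separated molecules at B3LYP-D3(BJ)/def2-SVP in the gas phase. And what is released on the way to the product? Here comes a reaction energy of -42.5 kcal/mol in electronic energy between the separate, relaxed molecules of the two sides at B3LYP-D3(BJ)/def2-SVP in the gas phase.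

Now keep the basis set and change the functional. This yields a barrier of 10.4 kcal/mol in electronic energy above the separated molecules at ωB97X-D/def2-SVP//B3LYP-D3(BJ)/def2-SVP in the gas phase, beside a reaction energy of -49.5 kcal/mol in electronic energy between the separate, relaxed molecules of the two sides at ωB97X-D/def2-SVP//B3LYP-D3(BJ)/def2-SVP in the gas phase. As for the shift, set against B3LYP-D3(BJ)/def2-SVP, ωB97X-D/def2-SVP//B3LYP-D3(BJ)/def2-SVP raises the barrier, counted from the separated molecules, by 4.0 kcal/mol, both in electronic energy in the gas phase.

Then change the basis set as well. The single points give a barrier of 13.1 kcal/mol in electronic energy above the separated molecules at ωB97X-D/def2-TZVP//B3LYP-D3(BJ)/def2-SVP in the gas phase, and with it a reaction energy of -45.2 kcal/mol in electronic energy between the separate, relaxed molecules of the two sides at ωB97X-D/def2-TZVP//B3LYP-D3(BJ)/def2-SVP in the gas phase. For your question on the dependence, set against B3LYP-D3(BJ)/def2-SVP, ωB97X-D/def2-TZVP//B3LYP-D3(BJ)/def2-SVP raises the barrier, counted from the separated molecules, by 6.7 kcal/mol, both in electronic energy in the gas phase.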